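`Cc1c(N2CCC(NC(=O)Nc3cccnc3)CC2)n[n:1][c:7](-[c:5]2[cH:2]cn[n:6]2C)[c:8]1[CH3:3]`
`COc1cc(C(=O)c2c[n:16][n:10](-[c:14]3[c:11](C)cc(C)c[cH:12]3)[c:13]2[NH2:15])cc(OC)c1OC`
`Cc1ncc2c(n1)n[c:20](N)[c:19](-[c:24]1[c:18]([CH3:23])ccc[c:22]1C)[cH:21]2`

Look at the rings first. A six-membered ring with a pair of adjacent nitrogens is joined by the single bond C7-C5 to a five-membered ring with its own pair of adjacent nitrogens: `Cc1c(N2CCC(NC(=O)Nc3cccnc3)CC2)n[n:1][c:7](-[c:5]2[cH:2]cn[n:6]2C)[c:8]1[CH3:3]`, compound P. Next to the axis of compound P, C8 bears a methyl group, N1 is bare, N6 bears a methyl group and C2 bears a hydrogen. Farther along the six-membered ring sits a piperidine ring, bonded through its nitrogen, and that ring carries a urea leading to a pyridine ring. The source of the structures and energies is a neural network potential, OrbMol v2.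

Now take a five-membered ring bonded through its nitrogen N10 to C14 of a benzene ring: `COc1cc(C(=O)c2c[n:16][n:10](-[c:14]3[c:11](C)cc(C)c[cH:12]3)[c:13]2[NH2:15])cc(OC)c1OC`, compound Q. Around N10-C14 of compound Q, C11 bears a methyl group, C12 bears a hydrogen, C13 bears an amino group and N16 is bare. The carbon beside C13 carries a carbonyl group, and that carbonyl leads on to a benzene ring with methoxy groups.

Last comes a fused pair of six-membered rings, each holding nitrogen, joined through C19-C24 to a benzene ring: `Cc1ncc2c(n1)n[c:20](N)[c:19](-[c:24]1[c:18]([CH3:23])ccc[c:22]1C)[cH:21]2`, compound R. Next to the axis of compound R, C20 bears an amino group, C21 bears a hydrogen, C18 bears a methyl group and C22 bears a methyl group. The far ring of the fused pair carries a methyl group of its own.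

Each shows a rotation about the bond that joins two aromatic rings, through the flat form. Which atoms meet on the way through? Follow each pair of rings in your mind as you read on. At the transition state C8 of compound P faces C2 and N1 faces N6. At the saddle point the angle between the two ring planes of compound P comes to 2°; it is about 45° before the turn and about 45° after the turn. At the saddle point, where C8 of compound P meets C2, H3···H2 is down to 2.06 Å. Going through the plane brings C13 of compound Q past C12 and N16 past C11. Before the turn the angle between the two ring planes of compound Q is about 60°, at the transition state 10°, after the turn about 75°. At the saddle point, where C13 of compound Q meets C12, H15···H12 is down to 1.75 Å. Going through the plane brings C18 of compound R past C21 and C22 past C20. Before the turn the twist about C24-C19 of compound R is about 85°, at the transition state 12°, after the turn about 85°. Where C18 of compound R passes C21, H23···H21 closes to 1.97 Å in the transition state. A single way over the top was computed for each molecule, and others may exist.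

How do the barriers rank? The potential was fitted to ωB97M-V in def2-TZVPD. Now take the energies one at a time. Barriers count from the starting minimum, as gas-phase electronic energy. You read off a barrier of 3.5 kcal/mol for compound P. Beside it you set an 11.0 kcal/mol barrier for compound Q. Then you reach a saddle point 35.7 kcal/mol above the start for compound R. One starting conformer of each molecule was followed. The end minus the start of compound P is 0.6 kcal/mol, too little to call one the lower. End minus start of compound Q comes to 0.2 kcal/mol, and the two count as level. The end minus the start of compound R is 0.2 kcal/mol, too little to call one the lower. From the lowest barrier to the highest the order is compound P, compound Q, compound R. Look back at the far ends of the drawings: the piperidine ring and its urea on compound P, the methoxy-bearing benzene ring on compound Q, the methyl-bearing fused ring on compound R. These molecules differ in more than the groups beside the axis.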